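My notes give several numbers for the barrier of one step: which one is the barrier?

Let us take a real case and start from the structures as drawn: `CC[C@H:7]1[C:2](=O)[C:4](OC)=[C:1]1OC>>CC/[CH:7]=[C:1](/OC)[C:4](OC)=[C:2]=O`. On the left stands a four-membered ring. C7 carries an ethyl group and a hydrogen, C2 carries the carbonyl oxygen, and C4 and C1 each carry a methoxy group. On the right the ring is gone: C4 keeps its methoxy group and is doubly bound to C2, which keeps its oxygen, while C1 keeps its methoxy group and is doubly bound to C7. Reading across, C2-C7 breaks, C2-C4 rises to a double bond, C1-C7 rises to a double bond, and C4-C1 drops to a single bond. As drawn, from left to right, this step is an electrocyclic ring opening of a cyclobutenone to a vinylketene.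

So what is open? How high is the barrier, what becomes of that number when we change the kind of energy, the level or the medium, and where does the step end? Every number in your notes can be correct for one and the same saddle point, provided it names what it is.

The level is ωB97M-V/def2-TZVP//B3LYP-D3(BJ)/def2-SVP in the gas phase and the energies are given in electronic energy, unless something else is named; a barrier is counted from the minimum at the reactant end of the path. For the step as drawn, the calculation finds a 33.6 kcal/mol barrier in electronic energy above the minimum at the reactant end of the path at ωB97M-V/def2-TZVP//B3LYP-D3(BJ)/def2-SVP in the gas phase.

From here we walk through the kinds of energy one at a time. The next stop is a 31.9 kcal/mol barrier in electronic energy with zero-point energy above the minimum at the reactant end of the path at ωB97M-V/def2-TZVP//B3LYP-D3(BJ)/def2-SVP in the gas phase. One stop further stands a 31.8 kcal/mol barrier in enthalpy above the minimum at the reactant end of the path at ωB97M-V/def2-TZVP//B3LYP-D3(BJ)/def2-SVP in the gas phase.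

Then the calculation has a 32.3 kcal/mol barrier in free energy (harmonic, 1 atm) above the minimum at the reactant end of the path at ωB97M-V/def2-TZVP//B3LYP-D3(BJ)/def2-SVP in the gas phase. The free energy of activation is the difference in that quantity between the saddle point and the starting minimum, at a stated temperature and standard state. Changing the standard state gives a 32.3 kcal/mol barrier in free energy (harmonic, 1 M) above the minimum at the reactant end of the path at ωB97M-V/def2-TZVP//B3LYP-D3(BJ)/def2-SVP in the gas phase. The treatment of the low modes comes next, with a 32.1 kcal/mol barrier in free energy (low modes after Grimme, 1 atm) above the minimum at the reactant end of the path at ωB97M-V/def2-TZVP//B3LYP-D3(BJ)/def2-SVP in the gas phase. With both changes in place we arrive at a 32.1 kcal/mol barrier in free energy (low modes after Grimme, 1 M) above the minimum at the reactant end of the path at ωB97M-V/def2-TZVP//B3LYP-D3(BJ)/def2-SVP in the gas phase.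

Now keep the geometries and change only the method. On the geometries optimised at B3LYP-D3(BJ)/def2-SVP, the saddle point's and those of the minima on both sides, the barrier in electronic energy above the minimum at the reactant end of the path in the gas phase comes to 30.2 kcal/mol at B3LYP-D3(BJ)/def2-SVP, 30.7 kcal/mol at B3LYP/6-31G(d), 35.1 kcal/mol at ωB97X-D/6-311+G(d,p) and 33.6 kcal/mol at ωB97M-V/def2-TZVP. Two of those numbers can also be read as shifts. Going from B3LYP-D3(BJ)/def2-SVP to B3LYP/6-31G(d)//B3LYP-D3(BJ)/def2-SVP, in electronic energy in the gas phase, moves the barrier, counted from the minimum at the reactant end of the path, by 0.5 kcal/mol, which counts as about the same. Going from B3LYP-D3(BJ)/def2-SVP to ωB97X-D/6-311+G(d,p)//B3LYP-D3(BJ)/def2-SVP, in electronic energy in the gas phase, raises the barrier, counted from the minimum at the reactant end of the path, by 4.8 kcal/mol.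

The last change surrounds the molecule with a continuum. Going from the gas phase to a conductor-like polarizable continuum model of acetonitrile at B3LYP-D3(BJ)/def2-SVP, in electronic energy, raises the barrier, counted from the minimum at the reactant end of the path, by 1.2 kcal/mol, and going from the gas phase to the SMD (solvation model based on density) continuum model of acetonitrile at B3LYP-D3(BJ)/def2-SVP, in electronic energy, raises the barrier, counted from the minimum at the reactant end of the path, by 1.3 kcal/mol. For the second solvent, going from the gas phase to a conductor-like polarizable continuum model of toluene at B3LYP-D3(BJ)/def2-SVP, in electronic energy, moves the barrier, counted from the minimum at the reactant end of the path, by 0.7 kcal/mol, which counts as about the same, and going from the gas phase to the SMD (solvation model based on density) continuum model of toluene at B3LYP-D3(BJ)/def2-SVP, in electronic energy, moves the barrier, counted from the minimum at the reactant end of the path, by 0.9 kcal/mol, which counts as about the same.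

And where does the step lead? The path ends at the open chain `CC/C=C(/OC)C(=C=O)OC`, with a reaction energy of 20.5 kcal/mol in electronic energy between the minima at the two ends of the path at ωB97M-V/def2-TZVP//B3LYP-D3(BJ)/def2-SVP in the gas phase. Beside it stands a reaction energy of 19.5 kcal/mol in electronic energy between the minima at the two ends of the path at B3LYP-D3(BJ)/def2-SVP in the gas phase.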